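`C[CH:4]=[CH2:8].[H]/N=[C:2](/N)[C:1](=O)O`

C4-C2 and C8-C1 have to be made and C1-C2 has to be broken in the reaction `C[CH:4]=[CH2:8].[H]/N=[C:2](/N)[C:1](=O)O>>[H]/N=[C:2](/N)[CH:4](C)[CH2:8][C:1](=O)O`. Its class: steps of two public data sets, computed anew, in which bonds between the same elements form, break and change their order in the same pattern. The alkene partner is propene, `[CH2:8]=[CH:4]C`. Its double bond joins C4 and C8: C4 is the internal alkene carbon, bearing the methyl group and one hydrogen, and C8 is the terminal methylene carbon, bearing two hydrogens. The second molecule, `[H]/N=[C:2](/N)[C:1](=O)O`, holds two adjacent carbons, C2 and C1, and neither of them bears a hydrogen. C2 is an amidine carbon: it carries a doubly bonded imine nitrogen with one hydrogen on it, a singly bonded amino group, and C1. C1 is the carbon of a carboxylic acid group, with a carbonyl oxygen and a hydroxyl oxygen beside its bond to C2. Neither molecule contains a ring, and neither carries a formal charge. As drawn, the single bond C1-C2 breaks and the two alkene carbons enter between its former ends: C2 is bonded to C4, C1 is bonded to C8, and C4-C8 drops to a single bond. Every hydrogen stays on the atom that bears it in the reactants, and the imine, amino and acid groups appear unchanged on the product side. At the saddle point the reacting atoms C1, C2, C4 and C8 form a ring of four atoms. In the open-chain product, the amidine carbon and the acid carbon are linked through C4 and C8. C4 now bears C2, C8, the methyl group and one hydrogen, and C8 bears C1, C4 and two hydrogens. Gas phase, electronic energies, barriers from the separated molecules; the geometries come from B3LYP-D3(BJ)/def2-SVP. From B3LYP/def2-SVP to B3LYP-D3(BJ)/def2-SVP this step's barrier goes from 76.8 kcal/mol to 68.9 kcal/mol: by -7.9 kcal/mol. In its class, 189 steps computed alike, the same change comes to -7.1 kcal/mol in the median and to between -8.6 kcal/mol and -5.6 kcal/mol in eight of ten: this step lies inside that span. A next step of this class computed alike: its barrier at B3LYP/def2-SVP plus the class's median, give or take 1.5 kcal/mol, is what to expect at B3LYP-D3(BJ)/def2-SVP: it held in eight of ten or more of these steps. For this step too the sum came within the allowance: 69.7 kcal/mol, 0.8 kcal/mol from its barrier at B3LYP-D3(BJ)/def2-SVP; taken as it is, the barrier at B3LYP/def2-SVP misses that at B3LYP-D3(BJ)/def2-SVP by 7.9 kcal/mol; this step is itself among the 189 steps counted.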